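`C/[N:7]=[N+:3](\C)[N-:8]C(=O)C(F)(F)F.C[C:2]#[C:5]CC#N>>C[N:7]1[N:3](C)[N:8](C(=O)C(F)(F)F)[C:5](CC#N)=[C:2]1C`

`COC(=O)[N-:8]/[N+:3](C)=[N:7]/C.C[C:2]#[C:5]CC#N>>COC(=O)[N:8]1[N:3](C)[N:7](C)[C:2](C)=[C:5]1CC#N`

The pair shown is made of two reactions of a single class: from left to right as drawn, a 1,3-dipolar cycloaddition of an azimine to an alkyne each time.

One change separates the two structures: the group on N8 is a trifluoroacetyl group in the trifluoroacetyl member and a methoxycarbonyl group in the methoxycarbonyl member. On the left-hand side of each reaction stand two separate molecules. One is the azimine, a chain of three nitrogens, N7, N3 and N8, with a methyl group on N7 and another on N3; N3 carries a formal positive charge and N8 a formal negative charge. The other is the alkyne, with a triple bond between C2 and C5, a methyl group on C2 and a cyanomethyl group on C5. On the right-hand side of each stands one molecule, a five-membered ring of N7, N3, N8, C5 and C2, with no formal charges. The right-hand side has two bonds that the left-hand side lacks: N7-C2 forms and N8-C5 forms. N7-N3 drops to a single bond, and C2-C5, triple on the left, is a double bond on the right. No pair of atoms bonded on the left is unbonded on the right. The changed group sits directly on N8, an atom whose bonds change: on the left at the negatively charged end of the azimine, on the right on a ring atom bonded to N3 and C5. Its carbonyl carbon is the atom attached to N8. The trifluoromethyl group of the trifluoroacetyl member and the methoxy group of the methoxycarbonyl member stand on that carbonyl carbon, one atom off N8.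

The four reaction energies are electronic energies, computed for the gas phase; lower means more negative or less positive, and a lower member is named only where the two differ by more than 1.0 kcal/mol; both reaction energies are defined alike: the difference between the separate, relaxed molecules of the two sides, with the left-hand side subtracted; the four numbers rest on the structures optimised at B3LYP-D3(BJ)/def2-SVP.

The trifluoroacetyl member's reaction energy at B3LYP-D3(BJ)/def2-SVP amounts to -66.5 kcal/mol, the methoxycarbonyl member's to -67.5 kcal/mol; with a difference of 1.0 kcal/mol no lower member is named.

Taken at B3LYP-D3(BJ)/def2-TZVP, the reaction energy is -55.1 kcal/mol in the trifluoroacetyl member's case and -57.6 kcal/mol in the methoxycarbonyl member's, so that the methoxycarbonyl member lies 2.5 kcal/mol lower.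

On paper, the methoxycarbonyl member's reaction forwards and the trifluoroacetyl member's backwards add up to an exchange, whose energy is the methoxycarbonyl member's reaction energy less the trifluoroacetyl member's.

Putting B3LYP-D3(BJ)/def2-TZVP in place of B3LYP-D3(BJ)/def2-SVP shifts the trifluoroacetyl member's reaction energy by +11.4 kcal/mol and the methoxycarbonyl member's by +9.9 kcal/mol: the difference goes from -1.0 kcal/mol to -2.5 kcal/mol, a change of 1.5 kcal/mol.

From 377 reactions of this class 570 pairs were formed and counted: one reaction energy shifts by 9.5 kcal/mol and a pair's difference by 1.1 kcal/mol (median sizes); in eight pairs out of ten the difference changes by 1.8 kcal/mol at most; ranking is possible at B3LYP-D3(BJ)/def2-SVP for 447 pairs: at B3LYP-D3(BJ)/def2-TZVP the ranking comes out the same in 411, opposite in none, too close to call in 36; this pair was itself counted.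

In the case of one more pair from this class, take the difference at B3LYP-D3(BJ)/def2-TZVP to be its value at B3LYP-D3(BJ)/def2-SVP: within 1.8 kcal/mol of that value eight times out of ten; of the 447 ranked pairs the ranking survives in 411; one reaction energy alone shifts by 9.5 kcal/mol in the median, at least double the 1.1 kcal/mol of a difference; what is measured is the change of level, not the error of either level.

Held against that rule, this pair's difference changes by 1.5 kcal/mol, within the rule's 1.8 kcal/mol; and a ranking is possible at B3LYP-D3(BJ)/def2-TZVP (the methoxycarbonyl member lower) but not at B3LYP-D3(BJ)/def2-SVP.

How often such an estimate holds was counted on some computed cases of the class; for further cases it may hold less often.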